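What happens, bond by bond, when this bromofuran meets the aldehyde held on boron, and how high is the barrier of that step?

Take the step as drawn: `Br[c:3]1[cH:5][cH:2]o[cH:4]1.C/[CH:1]=[CH:9]/C=[O+]\[B-](F)(F)F>>C[C@@H:1]1[C@H:4]2O[C@H:2]([CH:5]=[C:3]2Br)[C@H:9]1/C=[O+]\[B-](F)(F)F`. On the left stands a furan, a ring of five atoms with one oxygen and four carbons. Bromine sits on C3, and each of the other ring carbons carries a hydrogen. C4 lies between C3 and the ring oxygen, so the bromine stands right next to one of the two carbons that flank the oxygen. The other flanking carbon is C2, and C5 links it to C3.

The second molecule is a chain of four carbons. A methyl group sits on C1, C1 and C9 share the carbon-carbon double bond, and C9 carries the carbonyl carbon. The carbonyl oxygen is bound to a boron atom with three fluorines, and as drawn that oxygen has a formal plus charge and the boron a formal minus charge.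

On the right, C2 is bonded to C9 and C4 to C1, so the two carbons that flanked the oxygen are now tied to the two carbons of that double bond. The step makes two new carbon-carbon bonds. The oxygen stays on C2 and C4 and now bridges them, the bromine stays on C3, the methyl group on C1, and the boron-bound carbonyl group on C9. The one ring double bond of the product lies between C5 and C3, with the bromine on it. At the saddle point the reacting atoms form a ring of six atoms, and the arrangement is exo, with the carbonyl group s-trans to the C1-C9 double bond and with boron syn.

How high does that saddle point stand?

Each number in a solvent rests on single points at the gas-phase geometries, in electronic energy at B3LYP-D3(BJ)/def2-SVP, and is set against the gas phase; the barrier is counted from the complex of the two partners; up to 0.5 kcal/mol counts as about the same. For this step the calculation finds a barrier of 14.8 kcal/mol in the gas phase. In the conductor-like model acetonitrile lowers the barrier by 3.9 kcal/mol and toluene lowers it by 2.2 kcal/mol. In SMD acetonitrile lowers the barrier by 4.4 kcal/mol and toluene lowers it by 2.4 kcal/mol. The conductor-like model and SMD lie within 0.5 kcal/mol of each other in the barrier, for each solvent. Charges are IAO charges. The labelled atoms are the four carbons of the furan ring, C2, C3, C4 and C5, and the two carbons C1 and C9 of the chain: at them C2-C9 and C4-C1 form, C5-C3 rises to a double bond, and C2-C5, C3-C4 and C9-C1 each drop to a single bond. At the transition state the labelled atoms bear 0.13 e more charge, signs aside, than at the reactant end of the path. In every 100 steps computed alike whose labelled atoms bear over 0.10 e more charge, signs aside, at the transition state, acetonitrile in the conductor-like model lowers the barrier in 71, raises it in 9 and leaves it about the same in 20: this step belongs to the 71 with the lower barrier; in SMD acetonitrile lowers this step's barrier.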